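`Clc1ccc([N:5]=[N+:1]=[N-:9])cc1.N#C[C:8]#[C:7]C#N`

Two molecules, and the groups on their reacting atoms can be read straight off the drawing. N5 of the azide carries a para-chlorophenyl ring, N1 in the middle has the formal plus charge, and N9 at the end has the formal minus charge. C7 and C8 are joined by a triple bond, and each of them bears one cyano group. The step as drawn is `Clc1ccc([N:5]=[N+:1]=[N-:9])cc1.N#C[C:8]#[C:7]C#N>>N#C[c:8]1[n:5](-c2ccc(Cl)cc2)[n:1][n:9][c:7]1C#N`. The new bonds are N5-C8 and N9-C7, so two bonds form. The product has a five-membered ring of three nitrogens and two carbons, with the aryl group on one ring nitrogen and both cyano groups kept.

As drawn, from left to right, this step is a 1,3-dipolar cycloaddition of an azide to an alkyne.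

From these structures one would expect the two cyano groups to leave the alkyne very electron poor. The forecaster reasoned that the azide would donate into the empty orbital of that alkyne, and that this pairing should bring the barrier down against a plain alkyne. Bending the azide was expected to be the main cost, and a climb should remain for that reason. The forecaster also expected a strongly exothermic step. It reasoned that an aromatic ring would form, that two pi bonds would be traded for two new sigma bonds, and that the azide would start high in energy.

How high is the climb to the saddle point? For everything that comes next, unless the sentence names something else, read every energy as electronic energy at ωB97M-V/def2-TZVP on geometries from B3LYP-D3(BJ)/def2-SVP in the gas phase and every barrier as measured from the separated molecules. The calculation gives a 16.5 kcal/mol barrier at ωB97M-V/def2-TZVP//B3LYP-D3(BJ)/def2-SVP in the gas phase, in electronic energy, above the separated molecules. For the height of the climb, the blind forecast of 14.0 kcal/mol for the barrier in electronic energy above the separated molecules at ωB97M-V/def2-TZVP//B3LYP-D3(BJ)/def2-SVP in the gas phase turned out 2.5 kcal/mol too low.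

The same saddle point also carries a 19.9 kcal/mol barrier at ωB97M-V/def2-TZVP//B3LYP-D3(BJ)/def2-SVP in the gas phase, in electronic energy, above the complex of the two partners. Counted from the complex of the two partners the barrier in electronic energy at B3LYP-D3(BJ)/def2-SVP in the gas phase is 5.3 kcal/mol higher than counted from the separated molecules. One caution: in a basis of this size each partner borrows the other's basis functions once the two are close, which lowers the complex and the transition state by a few kcal/mol against the separated molecules (basis-set superposition).

Next comes the choice of method. Keeping the structures of the saddle point and of the minima on both sides as B3LYP-D3(BJ)/def2-SVP gave them, the barrier in electronic energy above the separated molecules in the gas phase is 12.7 kcal/mol at B3LYP-D3(BJ)/def2-SVP, 11.4 kcal/mol at B3LYP-D3(BJ)/6-31G(d), 15.3 kcal/mol at B3LYP-D3(BJ)/def2-TZVP, 19.3 kcal/mol at ωB97X-D/def2-TZVP and 16.5 kcal/mol at ωB97M-V/def2-TZVP. Each of those values can also be read as a shift from the method that supplied the geometries. Going from B3LYP-D3(BJ)/def2-SVP to B3LYP-D3(BJ)/6-31G(d)//B3LYP-D3(BJ)/def2-SVP, in electronic energy in the gas phase, lowers the barrier, counted from the separated molecules, by 1.3 kcal/mol, while going from B3LYP-D3(BJ)/def2-SVP to B3LYP-D3(BJ)/def2-TZVP//B3LYP-D3(BJ)/def2-SVP, in electronic energy in the gas phase, raises the barrier, counted from the separated molecules, by 2.6 kcal/mol. The third case brings in another functional: going from B3LYP-D3(BJ)/def2-SVP to ωB97X-D/def2-TZVP//B3LYP-D3(BJ)/def2-SVP, in electronic energy in the gas phase, raises the barrier, counted from the separated molecules, by 6.6 kcal/mol.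

Last comes the surrounding medium, with two solvents, each treated by two continuum models. For the polar one, the barrier, counted from the separated molecules, moves by 0.3 kcal/mol on the way from the gas phase into a conductor-like polarizable continuum model of acetonitrile, at B3LYP-D3(BJ)/def2-SVP, in electronic energy: the two values count as about the same, and the barrier, counted from the separated molecules, moves by 0.9 kcal/mol on the way from the gas phase into the SMD (solvation model based on density) continuum model of acetonitrile, at B3LYP-D3(BJ)/def2-SVP, in electronic energy: the two values count as about the same. For the other solvent, the barrier, counted from the separated molecules, moves by 0.1 kcal/mol on the way from the gas phase into a conductor-like polarizable continuum model of toluene, at B3LYP-D3(BJ)/def2-SVP, in electronic energy: the two values count as about the same, and the barrier, counted from the separated molecules, moves by 0.4 kcal/mol on the way from the gas phase into the SMD (solvation model based on density) continuum model of toluene, at B3LYP-D3(BJ)/def2-SVP, in electronic energy: the two values count as about the same.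

Now to where the step leads. The path shows a -67.3 kcal/mol reaction energy at ωB97M-V/def2-TZVP//B3LYP-D3(BJ)/def2-SVP in the gas phase, in electronic energy, between the minima at the two ends of the path. It also carries a -59.7 kcal/mol reaction energy at B3LYP-D3(BJ)/def2-SVP in the gas phase, in electronic energy, between the minima at the two ends of the path. The step has a -70.8 kcal/mol reaction energy at ωB97M-V/def2-TZVP//B3LYP-D3(BJ)/def2-SVP in the gas phase, in electronic energy, between the separate, relaxed molecules of the two sides. The blind forecast of -62.0 kcal/mol for the reaction energy in electronic energy between the separate, relaxed molecules of the two sides at ωB97M-V/def2-TZVP//B3LYP-D3(BJ)/def2-SVP in the gas phase turned out 8.8 kcal/mol too high.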